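Trifluoromethyl member: `CC(C)/[CH:3]=[S+:9]/[O-:1].C/[CH:7]=[CH:5]\C(F)(F)F>>CC(C)[C@H:3]1[S:9][O:1][C@H:5](C(F)(F)F)[C@@H:7]1C`

Trifluoromethoxy member: `CC(C)/[CH:3]=[S+:9]/[O-:1].C/[CH:7]=[CH:5]\OC(F)(F)F>>CC(C)[C@H:3]1[S:9][O:1][C@H:5](OC(F)(F)F)[C@@H:7]1C`

One class holds both reactions shown: taken from left to right as drawn, either one is a 1,3-dipolar cycloaddition of a sulfine (a thiocarbonyl oxide) to an alkene.

Same in both members: the left-hand side holds one sulfine, with an isopropyl group on C3, C3 double-bonded to S9, and S9 bearing O1, a formal plus charge on S9 and a formal minus charge on O1. Beside it stands an alkene, C7 double-bonded to C5, with a methyl group on C7. The right-hand side is a single molecule in each member: a ring of five atoms, running C3, S9, O1, C5, C7 and back to C3, with no formal charges. Two bonds form, the same pair in both members: C3-C7 and O1-C5. C3-S9 drops to a single bond, and C7-C5 drops to a single bond.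

The one change from member to member is the group on C5. In the trifluoromethyl member, C5 carries the group through its carbon. In the trifluoromethoxy member, C5 carries the group through its oxygen, and the fluorine-bearing carbon stands one atom further off. On the left, then, the changed group stands on an alkene carbon whose bonds change; on the right, it stands on that same atom, now the ring carbon bonded to O1 and C7.

Lower means more negative or less positive, and a lower member is named only where the two differ by more than 1.0 kcal/mol; the four reaction energies are electronic energies, computed at B3LYP-D3(BJ)/def2-SVP; in the solvent model no structure is relaxed again: reactants and products stand as optimised in the gas phase; right-hand side less left-hand side, taken between the separate, relaxed molecules of the two sides: that is either member's reaction energy.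

In the gas phase, -44.6 kcal/mol is computed as the reaction energy of the trifluoromethyl member, -50.2 kcal/mol as that of the trifluoromethoxy member; the difference comes to 5.6 kcal/mol, and the lower value belongs to the trifluoromethoxy member.

In a conductor-like polarizable continuum model of acetonitrile the reaction energy of the trifluoromethyl member is -41.4 kcal/mol and that of the trifluoromethoxy member -47.5 kcal/mol: a difference of 6.1 kcal/mol, and the trifluoromethoxy member lies lower.

Subtracting the trifluoromethyl member's reaction energy from the trifluoromethoxy member's gives the energy of a formal exchange: the trifluoromethoxy member's reaction forwards, the trifluoromethyl member's backwards.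

Putting the conductor-like model of acetonitrile in place of the gas phase shifts the trifluoromethyl member's reaction energy by +3.2 kcal/mol and the trifluoromethoxy member's by +2.7 kcal/mol; the difference was -5.6 kcal/mol and becomes -6.1 kcal/mol: a change of 0.5 kcal/mol.

In this class, where 480 pairs of 376 reactions are counted, the median shift of a reaction energy is 3.4 kcal/mol in size, the median change of a difference 0.6 kcal/mol; eight in ten differences change by 1.1 kcal/mol or less; ranking is possible in the gas phase for 374 pairs: in the conductor-like model of acetonitrile the ranking comes out the same in 338, opposite in none, too close to call in 36; that count includes this pair.

If the pair is a new one of this class, the difference in the conductor-like model of acetonitrile can be put equal to the one in the gas phase, a rule that is off by 1.1 kcal/mol or less eight times out of ten; the ranking is kept in 338 of 374 ranked pairs; for a single reaction energy the median shift is 3.4 kcal/mol, two times the difference's 0.6 kcal/mol or more; the counts compare one setting with the other and give no verdict on the continuum model.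

In this pair the difference changes by 0.5 kcal/mol, within the rule's 1.1 kcal/mol; in the gas phase as in the conductor-like model of acetonitrile, the lower reaction energy belongs to the trifluoromethoxy member.

How often such an estimate holds was counted on some computed cases of the class; for further cases it may hold less often.

Oxidised sulfur needs a larger basis than def2-SVP. With the geometries unchanged, a better level, ωB97M-V/def2-TZVP, gives gas-phase reaction energies of -34.3 kcal/mol for the trifluoromethyl member and -41.0 kcal/mol for the trifluoromethoxy member.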